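The trimethylsiloxy member: `CO[C@@H:7]1[C:8](=O)[CH:1]=[C:3]1O[Si](C)(C)C>>CO/[CH:7]=[C:3](/O[Si](C)(C)C)[CH:1]=[C:8]=O`

The methoxymethyl member: `COC[C:3]1=[CH:1][C:8](=O)[C@H:7]1OC>>COC/[C:3]([CH:1]=[C:8]=O)=[CH:7]/OC`

Each of the two reactions drawn here, read from left to right, is an electrocyclic ring opening of a cyclobutenone to a vinylketene.

Same in both reactions: a four-membered ring of C7, C8, C1 and C3, with the ketone on C8 and a double bond between C1 and C3. C7 carries a methoxy group and one hydrogen, and it is a stereocentre in the drawn ring. C1 carries one hydrogen. The bond that breaks is C8-C7, in both reactions, and no bond forms between atoms that were apart. Along the remaining chain, C3-C7 rises to a double bond, C1-C3 drops to a single bond and C8-C1 rises to a double bond. Each product is an open chain, a vinylketene: C8 ends as the ketene carbon, doubly bonded to C1 and to its oxygen, and C7 keeps its methoxy group. The one thing changed is the group on C3. The trimethylsiloxy member has a trimethylsiloxy group there, attached through oxygen; the methoxymethyl member has a methoxymethyl group, attached through its methylene carbon. C3 is neither end of C8-C7, but it is directly bonded to C7, and both of its ring bonds change order. The group stays on C3 in each product.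

The numbers compared are electronic energies at B3LYP-D3(BJ)/def2-SVP; for either member a barrier is the height above the reactant at its lowest located minimum; both media use one set of geometries, optimised in the gas phase; at 1.0 kcal/mol or less a gap counts as too close to call.

In the gas phase the barrier is 35.2 kcal/mol for the trimethylsiloxy member and 33.7 kcal/mol for the methoxymethyl member: the two lie 1.5 kcal/mol apart, and the methoxymethyl member has the lower barrier.

The barriers in a conductor-like polarizable continuum model of acetonitrile are 35.4 kcal/mol for the trimethylsiloxy member and 33.8 kcal/mol for the methoxymethyl member; the gap is 1.6 kcal/mol, and the lower barrier is the methoxymethyl member's.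

The trimethylsiloxy member's barrier moves by +0.2 kcal/mol from the gas phase to the conductor-like model of acetonitrile, the methoxymethyl member's by +0.1 kcal/mol; the gap between the two, counted as the methoxymethyl member's barrier less the trimethylsiloxy member's, changes from -1.5 kcal/mol to -1.6 kcal/mol, by 0.1 kcal/mol.

Over 350 counted pairs, made of 307 reactions of this class, a gap moves by 0.4 kcal/mol in the median where a barrier moves by 1.4 kcal/mol (sizes alone), and by 0.7 kcal/mol or less in eight pairs of ten; where the gap is called in the gas phase, in 237 pairs, the order holds in the conductor-like model of acetonitrile in 213, turns in none and is too close to call in 24; this pair is among those counted.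

Should a further pair of this class come up, the gap in the gas phase carries over to the conductor-like model of acetonitrile as it is, within 0.7 kcal/mol in eight cases of ten; against a gap's 0.4 kcal/mol, a barrier's own median move is 1.4 kcal/mol: twice as much or more; what is counted is what the change of medium does to a pair's gap, not the error of the continuum model.

This pair's gap moves by 0.1 kcal/mol, within the allowance of 0.7 kcal/mol; and the order stands: the lower barrier is the methoxymethyl member's in the gas phase and in the conductor-like model of acetonitrile.

How often such an estimate holds was counted on some computed cases of the class; for further cases it may hold less often.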